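The forecaster sees what we have on the board and nothing else: the two structures, the bonds that change, the level, the medium and the question being asked. It sees no energy, no length, no bond order and no charge from the calculation. Let us stand where it stood and start with the drawing: `Br[C:1]1=[CH:3][C@H:2]([SiH3:6])[CH:9]=[CH:8]1>>Br[C:1]1=[CH:8][C@@H:9]([SiH3:6])[CH:2]=[CH:3]1`. As drawn, from left to right, this step is a [1,5]-sigmatropic shift of a silyl group around a cyclopentadiene ring.

We read the left side slowly. The ring has five carbons. Going round it we meet C1, C3, C2, C9 and C8, and then we are back at C1. The bromine stands on C1. The silyl group, with its silicon Si6, stands on C2. On the left the double bonds are C1-C3 and C9-C8. On the right the silicon stands on C9, the ring neighbour of C2, and the double bonds are C2-C3 and C8-C1. Reading across the arrow, Si6-C9 forms and Si6-C2 breaks. C9-C8 and C1-C3 drop to single bonds, while C2-C3 and C8-C1 rise to double bonds. The bromine stays on C1 on both sides.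

What does somebody make of this drawing with no numbers at hand? The forecaster reasoned that the bromine on C1 would be equally remote from C2 and C9. It concluded that the two sides should match in energy. It inferred that the silicon should bridge C2 and C9 symmetrically and that the transition state would be central.

Next comes the barrier. The forecaster expected a silyl group to migrate easily around this ring. It thought that large, electropositive silicon would tolerate a partial positive charge. It reasoned that the long bonds of silicon would let it reach across the C2 to C9 edge. It argued that the ring pi system should keep the developing pentadienyl fragment delocalised. The forecaster judged that the bromine would be a weak perturbation. It assumed that C1 would be the central carbon of that fragment and, mistakenly, that the developing charge should therefore be small there (a pentadienyl unit carries its charge on the central carbon as well as the ends), so it reasoned that the bromine should neither raise nor lower the barrier by much.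

Then come the lengths. The forecaster pictured each partial bond as a normal single bond between carbon and silicon, stretched across the ring edge. It expected the two partial bonds to come out equal.

Now we turn to the calculation. For the energies, the level is ωB97M-V/def2-TZVP//B3LYP-D3(BJ)/def2-SVP in the gas phase and the energies are given in electronic energy, unless something else is named; a barrier is counted from the reactant at its lowest located minimum. Across the arrow stands a reaction energy of 0.0 kcal/mol in electronic energy between the separate, relaxed molecules of the two sides at ωB97M-V/def2-TZVP//B3LYP-D3(BJ)/def2-SVP in the gas phase.

How high is the pass between the two sides? The calculation gives a 13.0 kcal/mol barrier in electronic energy above the reactant at its lowest located minimum at ωB97M-V/def2-TZVP//B3LYP-D3(BJ)/def2-SVP in the gas phase. The blind forecast of 15.5 kcal/mol for the barrier in electronic energy above the reactant at its lowest located minimum at ωB97M-V/def2-TZVP//B3LYP-D3(BJ)/def2-SVP in the gas phase came out 2.5 kcal/mol too high.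

What does the geometry look like at the top of that pass? We take the departing side to begin with, where we start from Si6-C2 measuring 1.92 Å at the reactant end of the path and arrive at Si6-C2 measuring 2.16 Å at the transition state. The forecast of 2.30 Å for Si6-C2 came out 0.14 Å too long, which counts as a hit. On the receiving side, the optimised structures have Si6-C9 measuring 1.92 Å at the product end of the path and Si6-C9 measuring 2.16 Å at the transition state. The forecast of 2.30 Å for Si6-C9 came out 0.14 Å too long, which counts as a hit. Setting the two side by side, Si6-C9 at the transition state, 2.16 Å, and Si6-C2, 2.16 Å, are about the same.

Lengths are one way of looking at these bonds, and electron counting is another. For what follows, by bond order is meant the Wiberg bond order in the IAO basis, by charge the IAO charge, at B3LYP-D3(BJ)/def2-SVP. The two partial bonds to silicon carry Si6-C9 with a bond order of 0.43 at the transition state and Si6-C2 with a bond order of 0.43. Around the ring, one pair of bonds comes as C2-C3 with a bond order of 1.34 and C9-C8 with a bond order of 1.34. The other pair comes as C8-C1 with a bond order of 1.42 and C1-C3 with a bond order of 1.42.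

We can also look at the two ring carbons that share the silicon. The departing carbon has C2 with a charge of -0.35 e at the reactant end of the path beside C2 with a charge of -0.24 e at the transition state. Its neighbour has C9 with a charge of -0.15 e at the reactant end of the path beside C9 with a charge of -0.24 e at the transition state.

How far have the two bonds to silicon come at this point? Si6-C2 has made 50% of its change in bond order, and Si6-C9 has made 50% of its change in bond order. Taking the pair, the two forming and breaking bonds have made 50% of their change in bond order on average. Along the path the bonds change in one stage. The blind forecast that the transition state would be central holds: this is a central transition state.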